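Look first at what sits where in `CO[C:3]([C:8](C)=[CH2:9])=[CH2:1].FC(F)[CH:6]=[O:7]>>CO[C:3]1=[C:8](C)[CH2:9][C@@H:6](C(F)F)[O:7][CH2:1]1`. The diene carries a methoxy group on C3 and a methyl group on C8, and its two ends, C1 and C9, are plain methylene carbons. The aldehyde has a difluoromethyl group on its carbonyl carbon C6, and O7 is the other end of that carbonyl. C9-C6 and C1-O7 are the two new bonds. C6-O7 drops to a single bond, C3-C1 and C9-C8 each drop to a single bond, and C8-C3 rises to a double bond. The product `COC1=C(C)C[C@@H](C(F)F)OC1` has a six-membered ring with one oxygen in it.

As drawn, from left to right, this step is a hetero-Diels-Alder reaction of a diene with a heterodienophile.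

The forecaster reasoned that the methoxy group would act as a strong donor and raise the filled frontier orbital of the diene. It reasoned that the difluoromethyl group would lower the empty frontier orbital of the aldehyde. These two effects should suit each other, and the forecaster expected a climb below that of an unactivated carbon partner. For the overall change, the forecaster reasoned that two pi bonds would be traded for two sigma bonds. It expected the strong carbonyl pi bond to leave the step less downhill than an all-carbon case.

For the height of the climb, here the level is ωB97M-V/def2-TZVP//B3LYP-D3(BJ)/def2-SVP in the gas phase, energies are told in electronic energy and a barrier is measured from the separated molecules, save where something else is named. The calculation arrives at a barrier of 21.4 kcal/mol at ωB97M-V/def2-TZVP//B3LYP-D3(BJ)/def2-SVP in the gas phase, in electronic energy, above the separated molecules. The blind forecast of 13.0 kcal/mol for the barrier in electronic energy above the separated molecules at ωB97M-V/def2-TZVP//B3LYP-D3(BJ)/def2-SVP in the gas phase came out 8.4 kcal/mol too low.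

The separated molecules are one place to start counting. The complex of the two partners is another. From that complex the path faces a barrier of 23.1 kcal/mol at ωB97M-V/def2-TZVP//B3LYP-D3(BJ)/def2-SVP in the gas phase, in electronic energy, above the complex of the two partners. Counted from the complex of the two partners the barrier in electronic energy at B3LYP-D3(BJ)/def2-SVP in the gas phase is 4.6 kcal/mol higher than counted from the separated molecules. Keep basis-set superposition in mind: with a double-zeta basis, partners that sit close use each other's basis functions, so the complex and the saddle point both come out a few kcal/mol too low relative to the separated molecules.

Now keep every structure in place and change only the method. Keeping the structures of the saddle point and of the minima on both sides as B3LYP-D3(BJ)/def2-SVP gave them, the barrier in electronic energy above the separated molecules in the gas phase is 14.1 kcal/mol at B3LYP-D3(BJ)/def2-SVP, 13.2 kcal/mol at B3LYP-D3(BJ)/6-31G(d), 22.3 kcal/mol at ωB97X-D/def2-TZVP and 21.4 kcal/mol at ωB97M-V/def2-TZVP. Take the two shifts one at a time. Set against B3LYP-D3(BJ)/def2-SVP, ωB97X-D/def2-TZVP//B3LYP-D3(BJ)/def2-SVP raises the barrier, counted from the separated molecules, by 8.2 kcal/mol; both barriers are in electronic energy in the gas phase. Set against B3LYP-D3(BJ)/def2-SVP, B3LYP-D3(BJ)/6-31G(d)//B3LYP-D3(BJ)/def2-SVP moves the barrier, counted from the separated molecules, by 0.9 kcal/mol: the two values count as about the same; both barriers are in electronic energy in the gas phase.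

Solvent is the last thing to vary, with acetonitrile taken first: going from the gas phase to a conductor-like polarizable continuum model of acetonitrile at B3LYP-D3(BJ)/def2-SVP, in electronic energy, moves the barrier, counted from the separated molecules, by 0.0 kcal/mol: the two values count as about the same, and going from the gas phase to the SMD (solvation model based on density) continuum model of acetonitrile at B3LYP-D3(BJ)/def2-SVP, in electronic energy, moves the barrier, counted from the separated molecules, by 0.2 kcal/mol: the two values count as about the same. Toluene goes through both models too: going from the gas phase to a conductor-like polarizable continuum model of toluene at B3LYP-D3(BJ)/def2-SVP, in electronic energy, moves the barrier, counted from the separated molecules, by 0.0 kcal/mol: the two values count as about the same, and going from the gas phase to the SMD (solvation model based on density) continuum model of toluene at B3LYP-D3(BJ)/def2-SVP, in electronic energy, moves the barrier, counted from the separated molecules, by 0.3 kcal/mol: the two values count as about the same.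

That leaves the place where the step leads. The step has a -23.1 kcal/mol reaction energy at B3LYP-D3(BJ)/def2-SVP in the gas phase, in electronic energy, between the minima at the two ends of the path. It shows a -24.4 kcal/mol reaction energy at ωB97M-V/def2-TZVP//B3LYP-D3(BJ)/def2-SVP in the gas phase, in electronic energy, between the minima at the two ends of the path. It also comes with a -29.8 kcal/mol reaction energy at ωB97M-V/def2-TZVP//B3LYP-D3(BJ)/def2-SVP in the gas phase, in electronic energy, between the separate, relaxed molecules of the two sides. The blind forecast of -26.0 kcal/mol for the reaction energy in electronic energy between the separate, relaxed molecules of the two sides at ωB97M-V/def2-TZVP//B3LYP-D3(BJ)/def2-SVP in the gas phase came out 3.8 kcal/mol too high.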